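The question: for the step `O=[C:2]=[CH2:6].CC([Si](C)(C)C)=[C:4]=[O:7]>>C/C([Si](C)(C)C)=[C:4]1\[CH2:6][C:2](=O)[O:7]1`, how high is the climb, how long are the two new bonds at the top of it, and how far has each of them come there?

The forecaster reasoned that C6 would be the nucleophilic end of its molecule and would attack C4, the electrophilic central carbon of the other. As drawn, from left to right, this step is a [2+2] cycloaddition of two ketenes to a 4-alkylidene beta-lactone (the diketene type). Partner A is `[CH2:6]=[C:2]=O`, which bears C2 and C6, and partner B is `CC(=[C:4]=[O:7])[Si](C)(C)C`, which bears C4 and O7. C6 is the methylene end of partner A, and C2 is its central carbon. C4 is the central carbon of partner B, and O7 is its oxygen. Read off the drawings, two bonds form, C6-C4 and C2-O7. C6-C2 and C4-O7 are drawn double in the reactants and single in the product. The product as drawn holds a four-membered ring with one oxygen in it. In the product C4 carries a double bond to the carbon that bears the methyl and the trimethylsilyl group, and that carbon stands outside the ring. C2 keeps its own oxygen as a carbonyl group.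

In the forecaster's view partner A would supply its carbon-carbon double bond and partner B its carbonyl group. The forecaster reasoned that O7 would then close onto C2. It pictured O7 as a developing enolate-type oxygen and C2 as an acylium-like carbon. The forecaster expected the two new bonds to advance very differently. It thought C6-C4 would be built by an in-plane attack on C4. The forecaster expected C2-O7 to form late, when O7 would swing toward C2. The forecaster concluded that C6-C4 would be well on its way at the transition state and that C2-O7 would still be long. The forecaster thought a free-energy cost should come from two molecules giving up translational and rotational freedom. It expected the four-membered ring to add to that cost. The forecaster reasoned that the trimethylsilyl group should make C4 less electrophilic, and it thought the unsubstituted partner A would be an easy attacker. The forecaster concluded that the transition state would be central, with one bond partly formed and the other incipient.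

Now to the calculation. Unless something else is named, an energy here is a free energy (low modes after Grimme, 1 M) at B3LYP-D3(BJ)/def2-SVP in the gas phase, and a barrier is counted from the separated molecules. The step as a whole comes with a reaction energy of -8.0 kcal/mol in free energy (low modes after Grimme, 1 M) between the separate, relaxed molecules of the two sides at B3LYP-D3(BJ)/def2-SVP in the gas phase. For the climb, the optimised path gives a 24.9 kcal/mol barrier in electronic energy above the separated molecules at B3LYP-D3(BJ)/def2-SVP in the gas phase. The figure that the question asks for is a 36.8 kcal/mol barrier in free energy (low modes after Grimme, 1 M) above the separated molecules at B3LYP-D3(BJ)/def2-SVP in the gas phase. The blind forecast of 31.0 kcal/mol for the barrier in free energy (low modes after Grimme, 1 M) above the separated molecules at B3LYP-D3(BJ)/def2-SVP in the gas phase was 5.8 kcal/mol too low.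

The next matter is what each molecule pays in deformation. On that, the electronic distortion energy of partner A at B3LYP-D3(BJ)/def2-SVP in the gas phase, 10.0 kcal/mol, is smaller than that of partner B, 27.2 kcal/mol. Against this the calculation sets an electronic interaction energy of -12.4 kcal/mol between the two distorted partners at the transition state at B3LYP-D3(BJ)/def2-SVP in the gas phase. Turning to the frontier orbitals, the gap from the HOMO of partner B to the LUMO of partner A, 5.0 eV, is smaller than the gap from the HOMO of partner A to the LUMO of partner B, 6.0 eV.

The geometry comes next. The optimised structure carries a single imaginary frequency of 455i cm-1, and the path runs in one stage. For the carbon-carbon bond the calculation finds C6-C4 at 1.74 Å at the transition state. The forecast of 2.12 Å for C6-C4 was 0.38 Å too long. The carbon-oxygen bond comes in as C2-O7 at 2.33 Å. The forecast of 2.40 Å for C2-O7 was 0.07 Å too long, which counts as a hit. For scale, the path ends with C6-C4 at 1.51 Å at the product end of the path and C2-O7 at 1.39 Å.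

Bond orders are Wiberg bond orders in the IAO basis and charges are IAO charges. On charge, partner A has given up 0.42 e of charge at the transition state, and partner B has taken up 0.42 e of charge at the transition state. The two forming bonds show C6-C4 with a bond order of 0.62 at the transition state and C2-O7 with a bond order of 0.15. The two bonds of the ketene units that change order show C6-C2 with a bond order of 1.27 and C4-O7 with a bond order of 1.44. In terms of progress, C6-C4 has made 62% of its change in bond order, and C2-O7 has made 15% of its change in bond order. Along the path C2-O7 lags behind C6-C4, and the step has a synchronicity of 0.38 at the transition state. On average the two forming bonds stand at 39% of their change in bond order at the transition state. The blind forecast that the transition state would be central does not hold: the transition state is early.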